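A: Start with the groups in `C/[N:6]=[C:9](\c1cccnc1)[O:3][C:2](C)=O>>C[N:6]([C:9](c1cccnc1)=[O:3])[C:2](C)=O`: on the left N6 carries a methyl group and a double bond to C9, C9 carries the pyridine ring, and O3 links C9 to the acetyl carbon C2.

B: Which bonds change?

A: N6-C2 forms and O3-C2 breaks. C9-O3 rises to a double bond, and C9-N6 drops to a single bond.

A: The step drawn here, read from left to right, is a Mumm rearrangement.

B: What would one expect from the structures alone?

A: The forecaster reasoned that the lone pair on N6 must reach C2 at a sharp angle across a short bridge. The forecaster expected poor orbital alignment from that approach. The forecaster judged that a good acetyl acceptor and a reasonable nitrogen nucleophile should offset part of this.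

B: And the energy of the whole step?

A: The forecaster argued that trading the ester-like carbon-oxygen bond and the carbon-nitrogen double bond for an amide linkage should make the step clearly favourable. The forecaster thought that the product would gain delocalization across both carbonyls.

B: So how high is the barrier?

A: Barriers are counted from the reactant at its lowest located minimum; unless something else is named they are given in electronic energy, in the gas phase, at ωB97M-V/def2-TZVP//B3LYP-D3(BJ)/def2-SVP. The calculation gives a 19.6 kcal/mol barrier in electronic energy above the reactant at its lowest located minimum at ωB97M-V/def2-TZVP//B3LYP-D3(BJ)/def2-SVP in the gas phase.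

A: The blind forecast of 30.0 kcal/mol for the barrier in electronic energy above the reactant at its lowest located minimum at ωB97M-V/def2-TZVP//B3LYP-D3(BJ)/def2-SVP in the gas phase lies 10.4 kcal/mol over the calculated value.

B: That is the bare electronic energy. What comes next?

A: Zero-point energy gives a 19.0 kcal/mol barrier in electronic energy with zero-point energy above the reactant at its lowest located minimum at ωB97M-V/def2-TZVP//B3LYP-D3(BJ)/def2-SVP in the gas phase. Enthalpy brings an 18.6 kcal/mol barrier in enthalpy above the reactant at its lowest located minimum at ωB97M-V/def2-TZVP//B3LYP-D3(BJ)/def2-SVP in the gas phase.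

B: What is the free energy of activation?

A: It is the height of the saddle point that enters the rate expression of transition state theory. The harmonic treatment yields a 20.2 kcal/mol barrier in free energy (harmonic, 1 atm) above the reactant at its lowest located minimum at ωB97M-V/def2-TZVP//B3LYP-D3(BJ)/def2-SVP in the gas phase, and the other standard state yields a 20.2 kcal/mol barrier in free energy (harmonic, 1 M) above the reactant at its lowest located minimum at ωB97M-V/def2-TZVP//B3LYP-D3(BJ)/def2-SVP in the gas phase.

B: And with the low modes treated differently?

A: That treatment yields a 19.6 kcal/mol barrier in free energy (low modes after Grimme, 1 atm) above the reactant at its lowest located minimum at ωB97M-V/def2-TZVP//B3LYP-D3(BJ)/def2-SVP in the gas phase, and its other standard state yields a 19.6 kcal/mol barrier in free energy (low modes after Grimme, 1 M) above the reactant at its lowest located minimum at ωB97M-V/def2-TZVP//B3LYP-D3(BJ)/def2-SVP in the gas phase.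

B: Now keep the geometries and vary the level.

A: Side by side, the barrier in electronic energy above the reactant at its lowest located minimum in the gas phase, always with the saddle point and the minima on both sides as optimised at B3LYP-D3(BJ)/def2-SVP, comes to 17.2 kcal/mol at B3LYP-D3(BJ)/def2-SVP, 17.7 kcal/mol at B3LYP-D3(BJ)/6-31G(d), 16.9 kcal/mol at PBE0-D3(BJ)/def2-TZVP, 18.9 kcal/mol at ωB97X-D/6-311+G(d,p) and 19.6 kcal/mol at ωB97M-V/def2-TZVP.

B: And against the level that gave the geometries?

A: Taking them one by one, in electronic energy in the gas phase, the change from B3LYP-D3(BJ)/def2-SVP to B3LYP-D3(BJ)/6-31G(d)//B3LYP-D3(BJ)/def2-SVP moves the barrier, counted from the reactant at its lowest located minimum, by 0.5 kcal/mol, which counts as about the same. Next, in electronic energy in the gas phase, the change from B3LYP-D3(BJ)/def2-SVP to PBE0-D3(BJ)/def2-TZVP//B3LYP-D3(BJ)/def2-SVP moves the barrier, counted from the reactant at its lowest located minimum, by 0.3 kcal/mol, which counts as about the same. Finally, in electronic energy in the gas phase, the change from B3LYP-D3(BJ)/def2-SVP to ωB97X-D/6-311+G(d,p)//B3LYP-D3(BJ)/def2-SVP raises the barrier, counted from the reactant at its lowest located minimum, by 1.7 kcal/mol.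

B: Where does the step lead?

A: The path has a reaction energy in electronic energy between the minima at the two ends of the path at ωB97M-V/def2-TZVP//B3LYP-D3(BJ)/def2-SVP in the gas phase that comes to -18.8 kcal/mol. The geometry's level gives a reaction energy in electronic energy between the minima at the two ends of the path at B3LYP-D3(BJ)/def2-SVP in the gas phase that comes to -20.3 kcal/mol. The two sides show a reaction energy in electronic energy between the separate, relaxed molecules of the two sides at ωB97M-V/def2-TZVP//B3LYP-D3(BJ)/def2-SVP in the gas phase that comes to -16.1 kcal/mol.

A: The blind forecast of -18.0 kcal/mol for the reaction energy in electronic energy between the separate, relaxed molecules of the two sides at ωB97M-V/def2-TZVP//B3LYP-D3(BJ)/def2-SVP in the gas phase lies 1.9 kcal/mol under the calculated value and counts as a hit.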